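The bonds to be made and broken in this case are read from the reaction as drawn: `c1cc([C:9]([CH:1]=[C:6]=[O:10])=[O:4])ccn1.[CH:8]#[CH:2]>>c1cc(-[c:9]2[cH:1][c:6](=[O:10])[cH:2][cH:8][o:4]2)ccn1`. The step drawn here, read from left to right, is a [4+2] cycloaddition of an alpha-oxoketene with an alkyne to a 4H-pyran-4-one.

Two bonds are new. O4-C8 forms between the oxygen of the keto group and one carbon of the alkyne, and C6-C2 forms between the central carbon of the ketene unit and the other carbon of the alkyne. No pair of atoms parts company in this step; every other entry in the account of bonds is a change of order. O4-C9 drops to a single bond, and so does C1-C6. C9-C1 rises to a double bond. C8-C2 goes from a triple bond to a double bond. O10-C6 is drawn as a double bond on both sides of the arrow, and the structures alone say nothing further about it.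

The two partners can be described atom by atom. The first, `[O:10]=[C:6]=[CH:1][C:9](=[O:4])c1ccncc1`, is a chain of four heavy atoms that enter the new ring: O4, C9, C1 and C6. C9 carries O4 and a pyridine ring, attached through the ring carbon opposite the nitrogen. C1 carries one hydrogen and stands between C9 and C6. C6 carries O10 and no hydrogen. The second partner, `[CH:8]#[CH:2]`, is acetylene itself: C8 and C2 each carry one hydrogen and no other group, so the two ends of the alkyne are alike as drawn.

The product, `[O:10]=[c:6]1[cH:2][cH:8][o:4][c:9](-c2ccncc2)[cH:1]1`, holds a six-membered ring that runs O4, C9, C1, C6, C2, C8 and back to O4. O10 stands on C6 as the ring's carbonyl oxygen, the pyridine ring stands on C9, next to the ring oxygen, and C1, C2 and C8 each bear one hydrogen. None of the bonds of the pyridine ring is among those that change.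

How high is the barrier to this ring closure, and how far have O4-C8 and C6-C2 come at the saddle point of the path followed down to both ends?

At B3LYP-D3(BJ)/def2-SVP in the gas phase: electronic energies, counted from the complex of the two partners; a bond's progress is the share made of its change in Wiberg bond order between the path's two ends. The barrier comes to 19.5 kcal/mol, the reaction energy to -59.7 kcal/mol. At the saddle point O4-C8 measures 2.19 Å (bond order 0.19) and C6-C2 measures 2.08 Å (bond order 0.33). 24%: so far, on the mean, the two forming bonds have come at the saddle point; over 244 steps of the class, computed alike, the median is 24%, and the middle eight tenths run from 15% to 27%: this step lies inside that span. These steps split at their median reaction energy, -58.4 kcal/mol: the more downhill half has its saddle points at a median of 23%, the other half at 25%: in this class the bonds have come less far at the saddle points of the more downhill steps; this step is of the more downhill half. Its class beside two others computed alike, in the order of their median reaction energies; each gives that median and the median of how far the bonds have come at the saddle points: this step's class, 244 steps: -58.4 kcal/mol, 24%; a four-electron ring opening of a 2H-oxete, 216 steps: -27.6 kcal/mol, 48%; a 1,3-shift of a silyl group from carbon to oxygen, 136 steps: -7.9 kcal/mol, 54%. Of every 100 steps of this step's class 0 have the bond in O4-C8's place further along at the saddle point, 67 the one in C6-C2's place, and in 33 the two are level or no call can be made; for this step no call can be made. A next step of this step's class has 9 points to allow for around the class's median: eight of ten or more of its steps keep within that; less far the more downhill that next step is.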